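`CC[C@@H:6](CC(=O)OC)[C:8](=O)[N:9]=[N+:4]=[N-:2]`

C8 is a carbonyl carbon with two neighbours besides its oxygen: C6, and N9, the inner end of the azide chain N9, N4, N2. C6 carries a hydrogen, an ethyl group and a methylene that leads on to a methyl ester. The step as drawn is `CC[C@@H:6](CC(=O)OC)[C:8](=O)[N:9]=[N+:4]=[N-:2]>>CC[C@@H:6](CC(=O)OC)[N:9]=[C:8]=O.[N:4]#[N:2]`.

The step drawn here, read from left to right, is a Curtius rearrangement.

Which bonds change? Reading both sides, C6-C8 breaks and C6-N9 forms, so C6 moves from C8 to N9. N9-N4 breaks as well, and N4 and N2 leave as dinitrogen. C8-N9 rises to a double bond, and N4-N2 to a triple bond.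

How high should the barrier be? The forecaster reasoned that C6 would migrate somewhat more readily than a primary carbon. It thought the electron density of C6 would stabilize the partially positive migrating center. The forecaster judged that the ester group would change little. The forecaster expected a secondary migrating carbon to trim a little from the barrier of such a rearrangement.

How far down should the products lie? The forecaster reasoned that loss of dinitrogen would be the main driving force. The forecaster expected the isocyanate and dinitrogen to be much more stable than the azide. It expected a strongly exothermic step even at the cost of the carbon-carbon bond.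

Now the calculation. For all that follows, energies are given in electronic energy at ωB97M-V/def2-TZVP//B3LYP-D3(BJ)/def2-SVP in the gas phase, unless something else is named, and a barrier is counted from the reactant at its lowest located minimum. The saddle point of this step stands at a barrier of 26.8 kcal/mol in electronic energy above the reactant at its lowest located minimum at ωB97M-V/def2-TZVP//B3LYP-D3(BJ)/def2-SVP in the gas phase. On the height of that saddle point, the blind forecast of 27.0 kcal/mol for the barrier in electronic energy above the reactant at its lowest located minimum at ωB97M-V/def2-TZVP//B3LYP-D3(BJ)/def2-SVP in the gas phase lies 0.2 kcal/mol over the calculated value and counts as a hit.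

From where else can the count start? The path itself has a minimum at its reactant end, a starting point of its own. Counted from there, the calculation has a barrier of 26.0 kcal/mol in electronic energy above the minimum at the reactant end of the path at ωB97M-V/def2-TZVP//B3LYP-D3(BJ)/def2-SVP in the gas phase.

What does the level of theory do to the same saddle point? On the geometries optimised at B3LYP-D3(BJ)/def2-SVP, the saddle point's and those of the minima on both sides, the barrier in electronic energy above the reactant at its lowest located minimum in the gas phase comes to 35.1 kcal/mol at B3LYP-D3(BJ)/def2-SVP, 30.3 kcal/mol at B3LYP-D3(BJ)/6-31G(d), 34.1 kcal/mol at PBE0-D3(BJ)/def2-TZVP, 30.6 kcal/mol at ωB97X-D/6-311+G(d,p) and 26.8 kcal/mol at ωB97M-V/def2-TZVP. Three of these levels can be set against the level of the geometries. Set against B3LYP-D3(BJ)/def2-SVP, B3LYP-D3(BJ)/6-31G(d)//B3LYP-D3(BJ)/def2-SVP lowers the barrier, counted from the reactant at its lowest located minimum, by 4.8 kcal/mol, both in electronic energy in the gas phase. Next, set against B3LYP-D3(BJ)/def2-SVP, PBE0-D3(BJ)/def2-TZVP//B3LYP-D3(BJ)/def2-SVP moves the barrier, counted from the reactant at its lowest located minimum, by 1.0 kcal/mol, which counts as about the same, both in electronic energy in the gas phase. Then, set against B3LYP-D3(BJ)/def2-SVP, ωB97X-D/6-311+G(d,p)//B3LYP-D3(BJ)/def2-SVP lowers the barrier, counted from the reactant at its lowest located minimum, by 4.5 kcal/mol, both in electronic energy in the gas phase.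

Where does the step lead? The path shows a reaction energy of -54.7 kcal/mol in electronic energy between the minima at the two ends of the path at ωB97M-V/def2-TZVP//B3LYP-D3(BJ)/def2-SVP in the gas phase. Its ends also give a reaction energy of -46.8 kcal/mol in electronic energy between the minima at the two ends of the path at B3LYP-D3(BJ)/def2-SVP in the gas phase. The products stand at a reaction energy of -52.9 kcal/mol in electronic energy between the separate, relaxed molecules of the two sides at ωB97M-V/def2-TZVP//B3LYP-D3(BJ)/def2-SVP in the gas phase. The blind forecast of -20.0 kcal/mol for the reaction energy in electronic energy between the separate, relaxed molecules of the two sides at ωB97M-V/def2-TZVP//B3LYP-D3(BJ)/def2-SVP in the gas phase lies 32.9 kcal/mol over the calculated value.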